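The forecaster could see the structures, the bonds that change, the level and the medium, and it could see no number of the calculation.

The reaction as drawn is `CC(C)[c:8]1[n:3][n:7][cH:1][n:11][n:9]1.[CH:6]#[CH:5]>>CC(C)[C@@:8]12[N:3]=[N:7][C@@H:1]([N:11]=[N:9]1)[CH:5]=[CH:6]2`. The step drawn here, read from left to right, is a Diels-Alder reaction of an azine with an alkyne. Partner A is `CC(C)[c:8]1[n:3][n:7][cH:1][n:11][n:9]1`, which bears C1, N3, N7, C8, N9 and N11, and partner B is `[CH:6]#[CH:5]`, which bears C5 and C6.

Partner A is a six-membered ring of two carbons and four nitrogens. C8 bears the isopropyl group and C1 bears a hydrogen. N3 and N7 link C8 to C1 on one side of the ring, and N9 and N11 link them on the other. Two bonds form, C8-C6 and C1-C5. N3-N7 and N9-N11 rise to double bonds, while C8-N3, C8-N9, N7-C1 and N11-C1 drop to single bonds. In the product, C5 and C6 are joined by a double bond.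

What barrier should this step have? The forecaster reasoned that four ring nitrogens would make partner A electron-poor. It expected the filled orbital of partner B to donate into the empty orbital of partner A. It judged partner B to be unactivated, and it concluded that the barrier should not be low. The isopropyl group was thought to be a weak donor that should nudge the barrier up a little.

What lengths should the new bonds have at the transition state? The forecaster expected C1-C5 to be the shorter of the two. It reasoned that the isopropyl group should stand in the way of the approach at C8 and should make C8 less electrophilic.

Where on the path should the transition state lie? The forecaster reasoned that the step would be strongly exothermic. It concluded that the transition state should be early.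

Now the calculation, and the lengths come first. For scale, the path closes on C8-C6 at 1.49 Å at the product end of the path and C1-C5 at 1.49 Å. The saddle point shows C8-C6 at 2.20 Å at the transition state. The forecast of 2.35 Å for C8-C6 came out 0.15 Å too long, which counts as a hit. The second new bond comes in with C1-C5 at 2.15 Å. The forecast of 2.18 Å for C1-C5 came out 0.03 Å too long, which counts as a hit.

How far have the bonds come at the saddle point? By bond order is meant the Wiberg bond order in the IAO basis, by charge the IAO charge, at B3LYP-D3(BJ)/def2-SVP. The triple bond of partner B stands at a bond order of 2.56 for C6-C5 at the transition state. Inside the ring of partner A the calculation has a bond order of 1.58 for N9-N11 and a bond order of 1.60 for N3-N7. The bond order of C8-C6 at the transition state, 0.31, and that of C1-C5, 0.33, are about the same. C8-C6 has made 30% of its change in bond order at the transition state, and C1-C5 has made 32% of its change in bond order. At the transition state, C1-C5 and C8-C6 are about equally far along. The two forming bonds have made 31% of their change in bond order on average at the transition state. The blind forecast that the transition state would be early holds: the transition state is early.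

What does the climb cost? Here the level is ωB97M-V/def2-TZVP//B3LYP-D3(BJ)/def2-SVP in the gas phase, energies are told in electronic energy and a barrier is measured from the separated molecules, save where something else is named. The first question is what it takes to bring each partner into shape, and what their contact returns. The 18.4 kcal/mol of electronic energy to distort partner A, the 8.9 kcal/mol of electronic energy to distort partner B and the electronic interaction energy of -13.5 kcal/mol between them add up to the barrier of 13.8 kcal/mol in electronic energy above the separated molecules at B3LYP-D3(BJ)/def2-SVP in the gas phase.

Now the barrier across the methods. Keeping the structures of the saddle point and of the minima on both sides as B3LYP-D3(BJ)/def2-SVP gave them, the barrier in electronic energy above the separated molecules in the gas phase is 13.8 kcal/mol at B3LYP-D3(BJ)/def2-SVP, 16.8 kcal/mol at B3LYP-D3(BJ)/def2-TZVP, 10.6 kcal/mol at PBE0-D3(BJ)/def2-SVP, 20.0 kcal/mol at ωB97X-D/def2-TZVP and 17.8 kcal/mol at ωB97M-V/def2-TZVP. The blind forecast of 24.0 kcal/mol for the barrier in electronic energy above the separated molecules at ωB97M-V/def2-TZVP//B3LYP-D3(BJ)/def2-SVP in the gas phase came out 6.2 kcal/mol too high.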